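Start with the drawing, ethyl member here: `CC/[CH:9]=[N+:7](\C)[CH2-:8].C1CC1[C:3]#[CH:4]>>CC[C@@H:9]1[N:7](C)[CH2:8][CH:4]=[C:3]1C1CC1`. C9 carries the ethyl group and a hydrogen, and it is double-bonded to N7. N7 carries a methyl group and a formal plus charge. C8 is a bare methylene end with a formal minus charge, which makes the three atoms a dipole. On the alkyne `[CH:4]#[C:3]C1CC1`, C3 carries the cyclopropyl group and C4 is the terminal carbon with its hydrogen. Two bonds form, C9-C3 and C8-C4, and a ring of five atoms closes through N7. C9-N7 drops to a single bond. The other member differs in one place: `C=C/[CH:9]=[N+:7](/[CH2-:8])C` has a vinyl group on C9 in place of the ethyl group. Everything else is shared, alkyne included. The change sits directly on an atom that gains a bond.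

From these structures alone the forecaster reasoned that an ethyl group would be a weak donor without conjugation. It would leave C9 free to turn tetrahedral at the ordinary cost of distortion. The forecaster thought that a vinyl group would extend the conjugation of the dipole and stabilize the separated molecule. That conjugation should be largely lost as C9 bonds to C3, and the transition state would keep only part of it. The forecaster concluded that the ethyl member would have the lower barrier, and it guessed the size of the gap as well.

Unless something else is named, an energy here is an electronic energy at ωB97M-V/def2-TZVP on geometries from B3LYP-D3(BJ)/def2-SVP in the gas phase and a barrier is counted from the separated molecules. The blind forecast that the ethyl member would have the lower barrier holds: the barrier in electronic energy above the separated molecules at ωB97M-V/def2-TZVP//B3LYP-D3(BJ)/def2-SVP in the gas phase for the ethyl member, -1.4 kcal/mol, is lower than that for the vinyl member, 0.5 kcal/mol. Put as a single gap, the barrier in electronic energy above the separated molecules at ωB97M-V/def2-TZVP//B3LYP-D3(BJ)/def2-SVP in the gas phase of the ethyl member lies 1.9 kcal/mol below that of the vinyl member. The blind forecast of 1.5 kcal/mol for the gap by which the ethyl member would lie below the other, both barriers taken in electronic energy above the separated molecules at ωB97M-V/def2-TZVP//B3LYP-D3(BJ)/def2-SVP in the gas phase, came out 0.4 kcal/mol too small, which counts as a hit.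

Now a second look at the two barriers. The barrier in electronic energy above the separated molecules at B3LYP-D3(BJ)/def2-SVP in the gas phase for the vinyl member, -2.1 kcal/mol, is higher than that for the ethyl member, -3.3 kcal/mol.

On to the transition states, and to how far each bond has come. By bond order is meant the Wiberg bond order in the IAO basis, by charge the IAO charge, at B3LYP-D3(BJ)/def2-SVP. The transition state is early in both members. The group stands on C9. The bond to ask about next is C9-C3, with the alkyne atoms C3 and C4 beside it. The two members are about the same in the share of its change in bond order that C9-C3 has made, the charge on C3 and the charge on C4, all at the transition state. The other new bond is C8-C4, at the methylene end of the dipole. The share of its change in bond order that C8-C4 has made at the transition state of the vinyl member, 24%, is larger than that at the transition state of the ethyl member, 16%. Now set the two new bonds of one member next to each other. At the transition state of the ethyl member, C8-C4 and C9-C3 are about equally far along.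

Then the end of the path. In each product C9 is a saturated ring carbon that still carries its group, and C3 and C4 are joined by a double bond, with the cyclopropyl group on C3. The reaction energy in electronic energy between the separate, relaxed molecules of the two sides at ωB97M-V/def2-TZVP//B3LYP-D3(BJ)/def2-SVP in the gas phase for the ethyl member, -92.2 kcal/mol, is lower than that for the vinyl member, -83.2 kcal/mol.

Back to the transition states, for the charges on the dipole carbons. At the substituted end, C9 shows -0.15 e on C9 at the transition state of the ethyl member and -0.13 e on C9 at the transition state of the vinyl member. Then the methylene end. The charge on C8 at the transition state of the vinyl member, -0.26 e, is more positive than that at the transition state of the ethyl member, -0.32 e. Does the charge on C8 at the transition state go along with the barrier here?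

In this pair the lower barrier in electronic energy above the separated molecules at ωB97M-V/def2-TZVP//B3LYP-D3(BJ)/def2-SVP in the gas phase goes with the more negative charge on C8 at the transition state.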